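Bromo member: `O=[C:3]=[CH:2]Br.C[Si](C)(C)OC[CH:7]=[O:9]>>C[Si](C)(C)OC[C@H:7]1[C@H:2](Br)[C:3](=O)[O:9]1`

Fluoro member: `O=[C:3]=[CH:2]F.C[Si](C)(C)OC[CH:7]=[O:9]>>C[Si](C)(C)OC[C@H:7]1[C@H:2](F)[C:3](=O)[O:9]1`

As drawn, from left to right, either reaction is a [2+2] cycloaddition of a ketene with a carbonyl compound to a beta-lactone.

The aldehyde is identical in the bromo member and the fluoro member: C7 carries the formyl hydrogen and a methylene, and that methylene is tied through an oxygen to a trimethylsilyl group. The bond changes are identical too. Two bonds form: C2-C7, from the end carbon of the ketene to the aldehyde carbon, and C3-O9, from the central carbon of the ketene to the aldehyde oxygen. Neither reaction breaks a bond outright. C2-C3 drops to a single bond, and C7-O9 drops to a single bond. The silyl ether arm sits further off, attached to C7 through its methylene, and its own bonds stay as drawn. One group differs, the halogen on the ketene: bromine in the bromo member, fluorine in the fluoro member. It sits directly on C2, an atom that takes on a new bond, and C2 keeps its hydrogen as well. Each product has a ring of three carbons and one oxygen. In it, C3 is the lactone carbonyl carbon, C2 holds the halogen, C7 holds the silyl ether arm, and O9 links C7 to C3.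

No structure is optimised anew for either level: the geometries are those of B3LYP-D3(BJ)/def2-SVP; the kind of energy and the medium stay the same throughout: electronic energy, in the gas phase; both members' barriers are counted from the separated molecules; gaps of 1.0 kcal/mol or less are left uncalled.

At B3LYP/def2-SVP one finds a barrier of 18.3 kcal/mol for the bromo member and of 11.3 kcal/mol for the fluoro member; the gap is 7.0 kcal/mol, and the lower barrier is the fluoro member's.

The bromo member comes to a barrier of 11.7 kcal/mol at B3LYP-D3(BJ)/def2-SVP, the fluoro member to one of 5.6 kcal/mol; between the two lies a gap of 6.1 kcal/mol, the fluoro member being the lower.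

The barriers move by -6.6 kcal/mol for the bromo member and by -5.7 kcal/mol for the fluoro member between B3LYP/def2-SVP and B3LYP-D3(BJ)/def2-SVP; the gap between the two, counted as the fluoro member's barrier less the bromo member's, changes from -7.0 kcal/mol to -6.1 kcal/mol, by 0.9 kcal/mol.

For the 461 pairs counted in this class, which 357 reactions make up, the sizes of the moves have these medians: 5.6 kcal/mol for a barrier, 0.7 kcal/mol for a gap; for eight of ten gaps the move is 1.4 kcal/mol or less; 356 of the pairs have a gap that is called at B3LYP/def2-SVP: at B3LYP-D3(BJ)/def2-SVP the order is kept in 318 of these, turned round in 1 and too close to call in 37; the count holds this pair too.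

When a further pair of the class is taken up, the gap at B3LYP/def2-SVP carries over to B3LYP-D3(BJ)/def2-SVP as it is, within 1.4 kcal/mol in eight cases of ten; a barrier by itself moves by 5.6 kcal/mol in the median, at least twice as far as a gap (0.7 kcal/mol); the 1.4 kcal/mol comes from the spread of the gaps' moves and holds nothing of the error of either level.

Worked on this pair: a move of 0.9 kcal/mol, within the 1.4 kcal/mol that eight of ten keep; the fluoro member has the lower barrier at B3LYP/def2-SVP and at B3LYP-D3(BJ)/def2-SVP alike: the order holds.

How often such an estimate holds was counted on some computed cases of the class; for further cases it may hold less often.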